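`c1csc([C:5]#[N+:3][O-:9])c1.C[CH:8]=[CH2:2]`

I begin with the ring of atoms in which the bonds change: C5, N3, O9, C2 and C8. Here is the step as drawn: `c1csc([C:5]#[N+:3][O-:9])c1.C[CH:8]=[CH2:2]>>C[C@@H:8]1[C:5](c2cccs2)=[N:3][O:9][CH2:2]1`. As drawn, from left to right, this step is a 1,3-dipolar cycloaddition of a nitrile oxide to an alkene.

Now the left side, atom by atom. C5 carries the sulfur ring and is bonded to N3. N3 is bonded to O9, so the three form a chain with C5 and O9 at its ends. N3 bears the formal positive charge. O9 bears the formal negative charge. C5-N3 is drawn as a triple bond. That is one partner. In the other partner, C8 carries the methyl group and one hydrogen. C2 is the methylene end. C8-C2 is drawn as a double bond.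

Now the right side. I trace the ring: C5 to N3, N3 to O9, O9 to C2, C2 to C8, C8 back to C5. Five atoms, so a five-membered ring closes. Two bonds form, and I name them. C5-C8 is a new bond. O9-C2 is a new bond. C8-C2 drops to a single bond. C5-N3 is drawn as a double bond on this side. The formal charges are gone here. C8 now carries four different groups, and the drawing gives it one configuration. The sulfur ring is drawn alike on both sides and stays on C5.

That is all the drawing tells me. What remains is the energy and the progress of the bonds, and for those I turn to the calculation. I fix my terms. Unless something else is named, barriers are counted from the complex of the two partners and given in electronic energy, in the gas phase, at B3LYP-D3(BJ)/def2-SVP. By bond order is meant the Wiberg bond order in the IAO basis, by charge the IAO charge. The path runs in one stage.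

Where does the transition state lie? The transition state lies at 35% of the stretch of the path in which the bonds change.

How high is the barrier? The calculation gives a barrier that comes to 16.6 kcal/mol in electronic energy above the complex of the two partners at B3LYP-D3(BJ)/def2-SVP in the gas phase. Beside it stands a barrier that comes to 18.9 kcal/mol in electronic energy above the complex of the two partners at ωB97M-V/def2-TZVP//B3LYP-D3(BJ)/def2-SVP in the gas phase.

How far have C5-C8 and O9-C2 come at the transition state? At the transition state the two forming bonds stand, on average, at 28% of their change in bond order; under 40% counts as early and over 60% as late, so it is early; the per cent of the stretch measures something else, the place on the way.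

I look at C5 and C8, and at O9 and C2, in that structure. 35% of the way along the stretch of the path in which the bonds change, the electronic energy at B3LYP-D3(BJ)/def2-SVP in the gas phase lies 16.6 kcal/mol above the complex of the two partners; C5-C8 measures 2.22 Å (bond order 0.29), O9-C2 measures 2.29 Å (0.24).

I stay with C5-C8 and O9-C2 and go on along the path. 96% of the way along that stretch, the energy lies at -24.2 kcal/mol; C5-C8 measures 1.59 Å (bond order 0.93), O9-C2 measures 1.64 Å (0.84). The path goes on beyond the point at 96% of that stretch: the energy there is still 12.4 kcal/mol above the minimum at the product end of the path. The whole step comes with a reaction energy of -36.6 kcal/mol in electronic energy between the minima at the two ends of the path at B3LYP-D3(BJ)/def2-SVP in the gas phase. This step's reaction energy is better taken from ωB97M-V/def2-TZVP, which on the same geometries gives -45.6 kcal/mol.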